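`N[C:8](=O)[O:5][C:9](=O)[O:4]O`

At the saddle point the reacting atoms C8, O5, C9 and O4 form a ring of four atoms, and every bond that changes lies in it. The reactant is `N[C:8](=O)[O:5][C:9](=O)[O:4]O`. In it O5 bridges the two carbonyl carbons C8 and C9, and C9 also carries O4, the inner oxygen of the hydroperoxy group.

Which bonds must change to reach the products `O=[C:9]=[O:5]` and `N[C:8](=O)[O:4]O`? C8-O4 forms. C8-O5 breaks, and C9-O4 breaks. C9-O5 rises to a double bond. C9 leaves with O5 and its own carbonyl oxygen as a triatomic molecule. The carbamoyl carbon C8 has exchanged one oxygen neighbour for another, and the hydroperoxy group now stands on C8.

How high is the pass through such a ring? An energy needs a convention, and here energies are given in electronic energy at B3LYP-D3(BJ)/def2-SVP in the gas phase, unless something else is named, and a barrier is counted from the minimum at the reactant end of the path. The saddle point and the minima on both sides of it were optimised at B3LYP-D3(BJ)/def2-SVP; the other levels are single points on those structures.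

What does the geometry's own level say? For this step the calculation finds a barrier of 37.2 kcal/mol in electronic energy above the minimum at the reactant end of the path at B3LYP-D3(BJ)/def2-SVP in the gas phase. Across the whole step it arrives at a reaction energy in electronic energy between the minima at the two ends of the path at B3LYP-D3(BJ)/def2-SVP in the gas phase that comes to -17.7 kcal/mol.

What comes out when the same structures are taken with the second level? The single points yield a barrier of 38.2 kcal/mol in electronic energy above the minimum at the reactant end of the path at B3LYP/def2-SVP//B3LYP-D3(BJ)/def2-SVP in the gas phase. For the two ends of the path they yield a reaction energy in electronic energy between the minima at the two ends of the path at B3LYP/def2-SVP//B3LYP-D3(BJ)/def2-SVP in the gas phase that comes to -17.6 kcal/mol.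

What does the third level give, which differs in both parts of its name? Here the computed result is a barrier of 42.6 kcal/mol in electronic energy above the minimum at the reactant end of the path at M06-2X/def2-TZVP//B3LYP-D3(BJ)/def2-SVP in the gas phase. The two end points are separated by a reaction energy in electronic energy between the minima at the two ends of the path at M06-2X/def2-TZVP//B3LYP-D3(BJ)/def2-SVP in the gas phase that comes to -17.1 kcal/mol.

How large is the shift of the barrier against the geometry's own level? In this calculation, going from B3LYP-D3(BJ)/def2-SVP to M06-2X/def2-TZVP//B3LYP-D3(BJ)/def2-SVP, in electronic energy in the gas phase, raises the barrier, counted from the minimum at the reactant end of the path, by 5.4 kcal/mol.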